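`C[Si](C)(C)[C:2]1=[C:4](Cl)[CH2:9][C:1](=[O:8])[CH2:6]1`

Start with the groups around the reacting atoms. A trimethylsilyl group sits on C2 and a chlorine on C4, and these two carbons share the ring double bond. The carbonyl carbon C1 carries O8 and has the methylenes C6 and C9 on either side. Here is the step as drawn: `C[Si](C)(C)[C:2]1=[C:4](Cl)[CH2:9][C:1](=[O:8])[CH2:6]1>>C[Si](C)(C)[C:2]([C:4](Cl)=[CH2:9])=[CH2:6].[C-:1]#[O+:8]`. As drawn, from left to right, this step is a cheletropic loss of carbon monoxide from a cyclic ketone to a diene.

What has to change? C1-C6 and C1-C9 break, C2-C6 and C4-C9 each rise to a double bond, and C2-C4 drops to a single bond. C1 leaves with O8 as carbon monoxide.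

What should that cost? The forecaster reasoned that both bonds to C1 would stretch in one event. It expected two sigma bonds to be largely broken before the new pi bonds and the triple bond of carbon monoxide had formed. It reasoned that this cost would set the barrier. The forecaster assumed only a weak effect from the trimethylsilyl group and the chlorine because neither was attached to a carbon losing a bond.

And the balance of the step? The forecaster reasoned that two single bonds would be traded for the conjugation of the diene and the triple bond of carbon monoxide, and it expected an uphill balance.

Now you can turn to the calculation. Energies are given in electronic energy at ωB97M-V/def2-TZVP//B3LYP-D3(BJ)/def2-SVP in the gas phase, unless something else is named, and a barrier is counted from the reactant at its lowest located minimum. For the saddle point of this step, the calculation finds a barrier in electronic energy above the reactant at its lowest located minimum at ωB97M-V/def2-TZVP//B3LYP-D3(BJ)/def2-SVP in the gas phase that comes to 56.7 kcal/mol. The blind forecast of 47.0 kcal/mol for the barrier in electronic energy above the reactant at its lowest located minimum at ωB97M-V/def2-TZVP//B3LYP-D3(BJ)/def2-SVP in the gas phase was 9.7 kcal/mol too low.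

Where else could you start the count? The minimum at the reactant end of the path is a starting point of its own. That count yields a barrier in electronic energy above the minimum at the reactant end of the path at ωB97M-V/def2-TZVP//B3LYP-D3(BJ)/def2-SVP in the gas phase that comes to 56.7 kcal/mol.

Next, keep the geometries and change the method. With the saddle point and the minima on both sides kept as optimised at B3LYP-D3(BJ)/def2-SVP, the barrier in electronic energy above the reactant at its lowest located minimum in the gas phase comes to 54.3 kcal/mol at B3LYP-D3(BJ)/def2-SVP, 54.3 kcal/mol at M06-2X/6-311+G(d,p), 63.1 kcal/mol at ωB97X-D/def2-SVP, 59.7 kcal/mol at ωB97X-D/def2-TZVP and 56.7 kcal/mol at ωB97M-V/def2-TZVP. What does each change come to, set against the method of the geometry? Going from B3LYP-D3(BJ)/def2-SVP to M06-2X/6-311+G(d,p)//B3LYP-D3(BJ)/def2-SVP, in electronic energy in the gas phase, moves the barrier, counted from the reactant at its lowest located minimum, by 0.0 kcal/mol, which counts as about the same. Going from B3LYP-D3(BJ)/def2-SVP to ωB97X-D/def2-SVP//B3LYP-D3(BJ)/def2-SVP, in electronic energy in the gas phase, raises the barrier, counted from the reactant at its lowest located minimum, by 8.8 kcal/mol. Going from B3LYP-D3(BJ)/def2-SVP to ωB97X-D/def2-TZVP//B3LYP-D3(BJ)/def2-SVP, in electronic energy in the gas phase, raises the barrier, counted from the reactant at its lowest located minimum, by 5.4 kcal/mol.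

Where does the step lead? It ends with a reaction energy of 25.7 kcal/mol in electronic energy between the minima at the two ends of the path at ωB97M-V/def2-TZVP//B3LYP-D3(BJ)/def2-SVP in the gas phase. Beside this stands a reaction energy of 29.5 kcal/mol in electronic energy between the minima at the two ends of the path at B3LYP-D3(BJ)/def2-SVP in the gas phase. The third figure is a reaction energy of 27.6 kcal/mol in electronic energy between the separate, relaxed molecules of the two sides at ωB97M-V/def2-TZVP//B3LYP-D3(BJ)/def2-SVP in the gas phase. For the balance of the step, the blind forecast of 15.0 kcal/mol for the reaction energy in electronic energy between the separate, relaxed molecules of the two sides at ωB97M-V/def2-TZVP//B3LYP-D3(BJ)/def2-SVP in the gas phase was 12.6 kcal/mol too low.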